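`CC[C@@]1(C(=O)OC)C[C@:6]2(C)[N:3]=[CH:7][C@H:1]1[N:2]=[N:9]2`

I start at C6. It carries a methyl group, a ring methylene, N3 and N9. Now C1. It carries a hydrogen and is bonded to N2, C7 and the ring carbon that bears the ethyl and ester groups. N2 and N9 share a double bond. N3 and C7 share another. The reaction as drawn is `CC[C@@]1(C(=O)OC)C[C@:6]2(C)[N:3]=[CH:7][C@H:1]1[N:2]=[N:9]2>>CC[C@@]1(C(=O)OC)C[C:6](C)=[N:3][CH:7]=[CH:1]1.[N:2]#[N:9]`.

The step drawn here, read from left to right, is a retro-Diels-Alder loss of dinitrogen from the bicyclic adduct of an azine and an alkene.

I commit to the bookkeeping. C6-N9 breaks. N2-C1 breaks. N2 and N9 leave as dinitrogen. C6-N3 rises to a double bond, C7-N3 drops to a single bond, C1-C7 rises to a double bond, and N2-N9 rises to a triple bond.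

What would one expect from these structures? The forecaster reasoned that one continuous motion would break both bonds with no intermediate. It reasoned that C6 would stabilize radical or cationic character through its methyl group and the lone pair on N3. C1 should offer less stabilization, so C6-N9 would change before N2-C1. The forecaster argued that dinitrogen was so stable that the step would run strongly downhill. The transition state should then come early. The forecaster judged the barrier from the radical-stabilizing substitution at the two carbons and from this kind of nitrogen loss.

Time to follow the path. Bond orders are Wiberg bond orders in the IAO basis. What follows is electronic energy at B3LYP-D3(BJ)/def2-SVP in the gas phase wherever nothing else is named, with each barrier counted from the minimum at the reactant end of the path.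

Where on the path does the transition state lie? The transition state lies at 26% of the stretch of the path in which the bonds change.

I pick C6-N9 and N2-C1 as the bonds to watch: 25% into the stretch of the path in which the bonds change, the electronic energy at B3LYP-D3(BJ)/def2-SVP in the gas phase stands at 7.4 kcal/mol above the minimum at the reactant end of the path; C6-N9 is 1.80 Å long (bond order 0.58), N2-C1 is 1.82 Å long (0.60).

How high is the climb? One figure is a barrier in electronic energy above the minimum at the reactant end of the path at ωB97M-V/def2-TZVP//B3LYP-D3(BJ)/def2-SVP in the gas phase that comes to 10.9 kcal/mol. The other is a barrier in electronic energy above the minimum at the reactant end of the path at B3LYP-D3(BJ)/def2-SVP in the gas phase that comes to 7.4 kcal/mol. The blind forecast of 31.0 kcal/mol for the barrier in electronic energy above the minimum at the reactant end of the path at B3LYP-D3(BJ)/def2-SVP in the gas phase lies 23.6 kcal/mol over the calculated value.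

How far have the breaking bonds come at the transition state? The blind forecast that the transition state would be early holds: the two breaking bonds have made 39% of their change in bond order at the transition state, on average: by that measure (under 40% early, over 60% late) it is early; where it lies on the way, in per cent of the stretch, is another measure.

Do C6-N9 and N2-C1 change one after the other? The blind forecast that C6-N9 would change before N2-C1 along the path does not hold: along the path C6-N9 and N2-C1 change together. C6-N9 and N2-C1 are about equally far along at the transition state.

And the shape of the path? The blind forecast that the path would run in one stage holds: the path has a single stage.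

Then I return to C6-N9 and N2-C1: 74% into the stretch of the path in which the bonds change, the electronic energy at B3LYP-D3(BJ)/def2-SVP in the gas phase stands at 12.5 kcal/mol below the minimum at the reactant end of the path; C6-N9 is 2.30 Å long (bond order 0.10), N2-C1 is 2.32 Å long (0.11).

The point at 74% of that stretch is not the path's end: its energy stands 22.7 kcal/mol above the minimum at the product end of the path. The step has a reaction energy of -35.2 kcal/mol in electronic energy between the minima at the two ends of the path at B3LYP-D3(BJ)/def2-SVP in the gas phase.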